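`C=C[C:7]#[N+:5][O-:4].COC(=O)[C:2]1=[CH:8]C(=O)C=CC1=O`

The ring of atoms in which the bonds change takes in C7, N5, O4, C2 and C8 of the reaction `C=C[C:7]#[N+:5][O-:4].COC(=O)[C:2]1=[CH:8]C(=O)C=CC1=O>>C=C[C:7]1=[N:5][O:4][C@:2]2(C(=O)OC)C(=O)C=CC(=O)[C@H:8]12`. The step drawn here, read from left to right, is a 1,3-dipolar cycloaddition of a nitrile oxide to an alkene. The left-hand molecule, `C=C[C:7]#[N+:5][O-:4]`, is a nitrile oxide with a vinyl group on C7. In it, N5 carries the positive formal charge, O4 carries the negative one, and C7-N5 is drawn as a triple bond. The right-hand molecule, `COC(=O)[C:2]1=[CH:8]C(=O)C=CC1=O`, is a quinone: a six-membered ring with two ketone carbonyl groups, in which the alkene of the cycloaddition is the ring double bond C8-C2. A methyl ester group sits on C2 and a hydrogen sits on C8, and each end of that double bond is attached to one of the two ring carbonyl groups. The product, `C=C[C:7]1=[N:5][O:4][C@:2]2(C(=O)OC)C(=O)C=CC(=O)[C@H:8]12`, is a single bicyclic molecule. Two bonds are new on this side: C7-C8 joins the nitrile carbon to the hydrogen-bearing ring carbon, and O4-C2 joins the oxide oxygen to the ester-bearing ring carbon. C8-C2 drops to a single bond, and the new five-membered ring, an isoxazoline, shares it with the six-membered ring. C7-N5 is drawn as a double bond in the product, and N5 and O4 carry no formal charge there. C2 and C8 are stereocentres in the product, each with its configuration drawn. Geometries, harmonic frequencies and energies are all computed at B3LYP-D3(BJ)/def2-SVP in the gas phase; for both reaction energies the reactant side's energy is taken off the product side's: a difference between the separate, relaxed molecules of the two sides; throughout this class two molecules become one; each species counts as an ideal gas at 1 atm, 298.15 K. This step has an electronic reaction energy of -37.1 kcal/mol; in free energy it stands at -19.4 kcal/mol: a correction of +17.7 kcal/mol. Two molecules end as one, so free motion has turned into vibration: the entropy term alone comes to +15.5 kcal/mol; zero-point energy and thermal enthalpy make up the other +2.2 kcal/mol of the correction. Taking every class together, over 22,021 computed steps in which two molecules become one, none larger than 28 non-hydrogen atoms, the median of the corrections is +18.1 kcal/mol and four in five fall between +16.1 kcal/mol and +19.7 kcal/mol; where no class is known, add 18.1 kcal/mol to the electronic reaction energy and keep a margin of 2.0 kcal/mol. That margin comes from the classes counted, most of them cycloadditions, and does not hold for every class: many steps that join two molecules add only about 15 kcal/mol. In this one class 1,539 steps are counted: median correction +17.3 kcal/mol, four fifths of them between +15.4 kcal/mol and +18.5 kcal/mol; this step lies inside that range. With the class known, add 17.3 kcal/mol to a further step's electronic reaction energy to get the one in free energy, with a margin of 1.9 kcal/mol (how far that range reaches from its median); the margins told here describe the correction's spread, not the reaction energy's accuracy. For this step the coarser estimate is -19.0 kcal/mol, the computed value -19.4 kcal/mol: 0.4 kcal/mol away, inside the coarser rule's margin of 2.0 kcal/mol. The class's rule yields -37.1 kcal/mol plus 17.3 kcal/mol, that is -19.8 kcal/mol, and leaves 0.4 kcal/mol to the computed -19.4 kcal/mol: inside the class's margin of 1.9 kcal/mol; on this step neither rule is the closer. On the same geometries the more reliable ωB97M-V/def2-TZVP gives this step an electronic reaction energy of -44.8 kcal/mol.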